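The reactant `C[CH2:6][C@H:7](C)[C:4](C)=O` is a ketone. Its carbonyl carbon C4 carries a methyl group and the oxygen, and it is joined to C7. C7 bears a methyl group of its own and is joined to C6. C6 is a methylene carbon with a methyl group, and H6 is one of its hydrogens.

Which bonds must change to reach the products `C/[CH:6]=[CH:7]\C` and `C[CH:4]=O`? C7-C4 breaks, C6-H6 breaks, and C4-H6 forms. C7-C6 rises to a double bond. The alkene keeps the two methyl groups, and C4 leaves as the carbon of an aldehyde. With labels the step is `C[C:4](=O)[C@@H:7](C)[CH2:6]C>>C/[CH:6]=[CH:7]\C.C[CH:4]=O`. The reacting atoms H6, C6, C7 and C4 close a ring of four atoms at the transition state.

What would one expect from these structures alone? The forecaster reasoned that a ring this small is a poor arrangement for handing a hydrogen from carbon to carbon. It reasoned that the oxygen offers no wider ring, since the hydrogen goes to carbon. The methyl groups were expected to help the new double bond only slightly, so the forecaster expected a very high barrier. The forecaster judged the step to cost energy overall, because two single bonds are traded for a weaker pi bond and an aldehyde carbon-hydrogen bond. It therefore expected a late transition state. The forecaster pictured C7-C4 as stretched while the hydrogen was still on its way, so that C7-C4 would change before C4-H6. The forecaster thought that nothing could hold a partly moved hydrogen as an intermediate, so the path should run in one stage.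

Two conventions come before the numbers. Throughout, energies are given in electronic energy at B3LYP-D3(BJ)/def2-SVP in the gas phase, unless something else is named, and a barrier is counted from the minimum at the reactant end of the path. Also, bond orders are Wiberg bond orders in the IAO basis.

Where do the three bonds stand at the top of the path? The thing to look at is H6 between its two carbons, and the carbon-carbon bond beside it: at 46% of the stretch of the path in which the bonds change the electronic energy at B3LYP-D3(BJ)/def2-SVP in the gas phase is 79.4 kcal/mol above the minimum at the reactant end of the path, with C4-H6 at 1.26 Å (bond order 0.60), C6-H6 at 1.64 Å (0.24), C7-C4 at 1.81 Å (0.59).

How high is that top as a barrier? The path itself has a barrier of 79.4 kcal/mol in electronic energy above the minimum at the reactant end of the path at B3LYP-D3(BJ)/def2-SVP in the gas phase. On the same geometry a second method returns a barrier of 81.7 kcal/mol in electronic energy above the minimum at the reactant end of the path at ωB97M-V/def2-TZVP//B3LYP-D3(BJ)/def2-SVP in the gas phase. As to the height, the blind forecast of 78.0 kcal/mol for the barrier in electronic energy above the minimum at the reactant end of the path at B3LYP-D3(BJ)/def2-SVP in the gas phase came out 1.4 kcal/mol too low, which counts as a hit.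

Where along the bond changes does the saddle point lie? The blind forecast that the transition state would be late does not hold: judged by how far the bond changes have come, the transition state is central.

How does each bond stand against the others there? C4-H6 is further along than C7-C4 at the transition state, and at the transition state, C7-C4 is less advanced than C6-H6. Along the whole stretch, C7-C4 is half changed at 54% of the stretch of the path in which the bonds change, while C4-H6 is half changed at 39% of that stretch. Now the sequence. The blind forecast that C7-C4 would change before C4-H6 along the path is one that the numbers lean against: they put C4-H6 ahead, though not by enough on every measure for a firm call.

Does the path pause anywhere on its way? The forecast that the path would run in one stage holds: the path has a single stage.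

What remains is the product end, where the question is how far the two fragments have come apart and where H6 sits: at 96% of the stretch of the path in which the bonds change the electronic energy at B3LYP-D3(BJ)/def2-SVP in the gas phase is 47.9 kcal/mol above the minimum at the reactant end of the path, with C4-H6 at 1.13 Å (bond order 0.87), C6-H6 at 2.12 Å (0.01), C7-C4 at 2.25 Å (0.14).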